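In `O=[C:1](O)[CH3:4].C[NH:9]C>>C[N:9](C)[C:1](=O)O.[CH4:4]`, the bonds to be made and broken are these: H9-C4 forms, N9-C1 forms, N9-H9 breaks and C4-C1 breaks. The class of this step gathers steps that start from two molecules, drawn from a public data set and recomputed at one level, in each of which, as here, a carbon-hydrogen bond forms, a carbon-nitrogen bond forms, a carbon-carbon bond breaks and a hydrogen-nitrogen bond breaks. In the steps of one class the same bonds change and the same ones share an atom; the members have at most 10 non-hydrogen atoms.

Acetic acid has C1 as its carboxyl carbon, which bears a doubly bonded oxygen and a hydroxyl group; its remaining bond runs to C4, the carbon of a methyl group with three hydrogens. Dimethylamine has N9 as a secondary amine nitrogen, which bears two methyl groups and a single hydrogen, H9. Both reactants are drawn neutral, and so are both products. Each bond that forms joins an atom of the acid to an atom of the amine, and each bond that breaks lies within one of the two molecules. The reacting atoms are C1, C4, H9 and N9, and at the saddle point they form a ring of four atoms. N9-C1 is the new bond of dimethylcarbamic acid, in which N9 now bears two methyl groups and C1, and C1 now bears N9 in place of C4. H9-C4 is the new bond of methane, in which C4 now bears four hydrogens, the former H9 among them.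

One level throughout, B3LYP-D3(BJ)/def2-SVP, geometries and harmonic frequencies included; 298.15 K, ideal gases at 1 atm each; in this class two molecules meet at the saddle point; each barrier is taken from the separated molecules. To reach a free energy of activation the electronic barrier is corrected for zero-point energy, for thermal enthalpy and, through minus the temperature times its change, for entropy. +9.4 kcal/mol: that is the correction of this step, whose barrier is 63.9 kcal/mol in electronic energy and 73.3 kcal/mol in free energy. +12.2 kcal/mol is the entropy term by itself: where two molecules moved and turned freely, one unit does so at the saddle point, and the rest has become vibration. The class is counted over 88 steps: their median correction is +9.7 kcal/mol, and four in five of them fall between +8.3 kcal/mol and +11.2 kcal/mol; the step told here lies inside that range. To estimate a further step of this class, add 9.7 kcal/mol to its electronic barrier and expect to be within 1.5 kcal/mol, as for at least four in five counted steps. Here: 73.6 kcal/mol by the sum, 73.3 kcal/mol by the calculation: 0.3 kcal/mol apart, inside the margin.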